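`C[C:8](Cl)=[C:1]=O.C1C[CH:3]=[CH:5]1>>C[C@:8]1(Cl)[C:1](=O)[C@@H:5]2CC[C@H:3]12`

`C[C:8](C)=[C:1]=O.C1C[CH:3]=[CH:5]1>>C[C:8]1(C)[C:1](=O)[C@H:5]2CC[C@@H:3]12`

The two reactions shown share their class: either one, taken from left to right as drawn, is a [2+2] cycloaddition of a ketene with an alkene to a cyclobutanone.

The chloro member and the methyl member start from the same alkene, a cyclobutene with its double bond between C3 and C5. Beside it on the left-hand side of each stands a ketene: C1 carries the oxygen and is doubly bonded to C8, and C8 bears a methyl group. The right-hand side of each holds a single molecule with two fused four-membered rings. The new ring runs through C8, C1, C5 and C3. Two bonds form, C8-C3 and C1-C5. C8-C1 drops to a single bond, and C5-C3 drops to a single bond. The one group that is changed is the second substituent on C8: a chlorine atom in the chloro member, a further methyl group in the methyl member. On both sides that group sits on C8, an atom whose bonds change; on the right-hand side, C8 is bonded to C1 and C3.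

The four reaction energies are electronic energies, computed at B3LYP-D3(BJ)/def2-SVP; structures are not part of the comparison: reactants and products are the gas-phase ones in both media; which member has the lower, that is the more negative, reaction energy is said only for differences above 1.0 kcal/mol; right-hand side less left-hand side, taken between the separate, relaxed molecules of the two sides: that is either member's reaction energy.

The chloro member has a reaction energy of -39.1 kcal/mol in the gas phase, the methyl member one of -33.2 kcal/mol, so that the chloro member lies 5.9 kcal/mol lower.

In a conductor-like polarizable continuum model of acetonitrile the chloro member shows a reaction energy of -40.8 kcal/mol, the methyl member one of -34.4 kcal/mol, so that the chloro member lies 6.4 kcal/mol lower.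

On paper, the methyl member's reaction forwards and the chloro member's backwards add up to an exchange, whose energy is the methyl member's reaction energy less the chloro member's.

The chloro member's reaction energy shifts by -1.7 kcal/mol between the gas phase and the conductor-like model of acetonitrile; the methyl member's shifts by -1.2 kcal/mol: the difference goes from +5.9 kcal/mol to +6.4 kcal/mol, a change of 0.5 kcal/mol.

For 45 pairs from 58 reactions of the class, the median sizes are 1.5 kcal/mol for the shift of a reaction energy and 0.5 kcal/mol for the change of a difference; in eight pairs out of ten the change stays at 0.8 kcal/mol or less; of 39 pairs with a lower member in the gas phase, that member is still the lower in the conductor-like model of acetonitrile in 39, the other one in none, and the call is too close in none; this pair is part of that count.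

Looking ahead to the next pair of this class, carry the difference in the gas phase over unchanged; eight times out of ten the difference in the conductor-like model of acetonitrile lies within 0.8 kcal/mol of that; of the 39 ranked pairs the ranking survives in 39; single reaction energies are shifted at least twice as much, 1.5 kcal/mol against 0.5 kcal/mol in the median; whether the continuum model is right in itself, these counts do not say.

Held against that rule, this pair's difference changes by 0.5 kcal/mol, within the rule's 0.8 kcal/mol; and the chloro member keeps the lower reaction energy from the gas phase to the conductor-like model of acetonitrile.

How often such an estimate holds was counted on some computed cases of the class; for further cases it may hold less often.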